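`CO[C@@H:4]([CH:8]=[CH2:9])[C@H:6](OC)[CH:1]=[CH2:3]`

C9-C3 has to form and C4-C6 has to break: read both off the reaction as drawn, `CO[C@@H:4]([CH:8]=[CH2:9])[C@H:6](OC)[CH:1]=[CH2:3]>>CO/[CH:4]=[CH:8]/[CH2:9][CH2:3]/[CH:1]=[CH:6]\OC`. The new bond joins the two terminal methylene carbons, and the lost one joins the two carbons that each carry a methoxy group. What happens to the rest of the chain? C8-C4 rises to a double bond and C6-C1 rises to a double bond, while C9-C8 drops to a single bond and C1-C3 drops to a single bond. The step drawn here, read from left to right, is a Cope rearrangement.

Where do you look for the energy of this change? At the saddle point between the two minima, where the reacting atoms form a ring of six atoms, in the shape of a chair. That saddle point and the minima on both sides were optimised at B3LYP-D3(BJ)/def2-SVP in the gas phase. Every other level you meet today is a single point on those geometries. Two questions are open. How high is the barrier, and how far does its number differ from level to level? And what does each level give for the reaction energy?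

Here the level is B3LYP-D3(BJ)/def2-SVP in the gas phase, energies are told in electronic energy and a barrier is measured from the reactant at its lowest located minimum, save where something else is named. For the geometry's own level, the calculation has a 29.8 kcal/mol barrier at B3LYP-D3(BJ)/def2-SVP in the gas phase, in electronic energy, above the reactant at its lowest located minimum. The two ends of the step are separated by a -9.5 kcal/mol reaction energy at B3LYP-D3(BJ)/def2-SVP in the gas phase, in electronic energy, between the reactant and the product, each at its lowest located minimum.

Now the other levels, one at a time. Which comes next? Take the level whose basis set alone is different. There you find a 29.9 kcal/mol barrier at B3LYP-D3(BJ)/6-31G(d)//B3LYP-D3(BJ)/def2-SVP in the gas phase, in electronic energy, above the reactant at its lowest located minimum. The step as a whole comes out with a -8.5 kcal/mol reaction energy at B3LYP-D3(BJ)/6-31G(d)//B3LYP-D3(BJ)/def2-SVP in the gas phase, in electronic energy, between the reactant and the product, each at its lowest located minimum. How far is that barrier from the one you started with? Set against B3LYP-D3(BJ)/def2-SVP, B3LYP-D3(BJ)/6-31G(d)//B3LYP-D3(BJ)/def2-SVP moves the barrier, counted from the reactant at its lowest located minimum, by 0.1 kcal/mol: the two values count as about the same; both barriers are in electronic energy in the gas phase.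

Keep that basis set and put another functional on it. This gives you a 33.9 kcal/mol barrier at M06-2X/6-31G(d)//B3LYP-D3(BJ)/def2-SVP in the gas phase, in electronic energy, above the reactant at its lowest located minimum. For the ends of the step you get a -7.8 kcal/mol reaction energy at M06-2X/6-31G(d)//B3LYP-D3(BJ)/def2-SVP in the gas phase, in electronic energy, between the reactant and the product, each at its lowest located minimum. And the shift? Set against B3LYP-D3(BJ)/def2-SVP, M06-2X/6-31G(d)//B3LYP-D3(BJ)/def2-SVP raises the barrier, counted from the reactant at its lowest located minimum, by 4.1 kcal/mol; both barriers are in electronic energy in the gas phase.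

Two levels remain, each with a functional and a basis set of its own. Take the next one and you have a 31.6 kcal/mol barrier at PBE0-D3(BJ)/def2-TZVP//B3LYP-D3(BJ)/def2-SVP in the gas phase, in electronic energy, above the reactant at its lowest located minimum. Its figure for the whole step is a -9.7 kcal/mol reaction energy at PBE0-D3(BJ)/def2-TZVP//B3LYP-D3(BJ)/def2-SVP in the gas phase, in electronic energy, between the reactant and the product, each at its lowest located minimum. What is the shift here? Set against B3LYP-D3(BJ)/def2-SVP, PBE0-D3(BJ)/def2-TZVP//B3LYP-D3(BJ)/def2-SVP raises the barrier, counted from the reactant at its lowest located minimum, by 1.8 kcal/mol; both barriers are in electronic energy in the gas phase.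

Now the last one. The saddle point there stands at a 37.2 kcal/mol barrier at ωB97X-D/6-311+G(d,p)//B3LYP-D3(BJ)/def2-SVP in the gas phase, in electronic energy, above the reactant at its lowest located minimum. For the step you read a -7.7 kcal/mol reaction energy at ωB97X-D/6-311+G(d,p)//B3LYP-D3(BJ)/def2-SVP in the gas phase, in electronic energy, between the reactant and the product, each at its lowest located minimum. One more time, you ask for the shift. Set against B3LYP-D3(BJ)/def2-SVP, ωB97X-D/6-311+G(d,p)//B3LYP-D3(BJ)/def2-SVP raises the barrier, counted from the reactant at its lowest located minimum, by 7.4 kcal/mol; both barriers are in electronic energy in the gas phase.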